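The bonds to be made and broken can be read from the labelled reaction `C[N-:7][N+:9]#[C:4]C(F)(F)F.CN(C)C(=O)[C:6]#[N:3]>>CN(C)C(=O)[c:6]1[n:7](C)[n:9][c:4](C(F)(F)F)[n:3]1`. The step drawn here, read from left to right, is a 1,3-dipolar cycloaddition of a nitrile imine to a nitrile. Two bonds form, C4-N3 and N7-C6, and each joins an atom of one reactant to an atom of the other. No pair of atoms bonded on the left-hand side is separated on the right-hand side; what is lost is the triple bond in each reactant. The nitrile imine `C[N-:7][N+:9]#[C:4]C(F)(F)F` contains a chain that runs from N7 through N9 to C4. N7 carries a methyl group and a formal negative charge. N9 carries a formal positive charge and is joined to C4 by a triple bond. C4 bears the trifluoromethyl group. The nitrile `CN(C)C(=O)[C:6]#[N:3]` is built from a dimethylamide group whose carbonyl carbon is attached to C6, and C6 is joined to N3 by a triple bond. N3 is the terminal atom of this molecule and carries no substituent. The product `CN(C)C(=O)[c:6]1[n:7](C)[n:9][c:4](C(F)(F)F)[n:3]1` is one neutral molecule containing every atom of both reactants, and no formal charge remains on N7 or N9. Its central feature is a five-membered ring of three nitrogen atoms and two carbon atoms. Read in order, the ring links C6 to N7, N7 to N9, N9 to C4, C4 to N3 and N3 to C6. C4-N9 and N3-C6 are no longer triple bonds on this side, and each stands as a bond of the ring. Both levels are run on one set of geometries, from B3LYP-D3(BJ)/def2-SVP; electronic energies in the gas phase are used throughout; each reaction energy is taken between the separate, relaxed molecules of the two sides. The reaction energy of this step is -90.9 kcal/mol at M06-2X/def2-TZVP, -92.8 kcal/mol at ωB97M-V/def2-TZVP: the reaction energy shifts by -1.9 kcal/mol. Over 63 counted steps of this class, the shift has a median of -2.6 kcal/mol, eight of ten from -3.4 kcal/mol to -1.9 kcal/mol; among those counted, this step lies at the upper end of that span. As to a further step of the class, the estimate of the reaction energy at ωB97M-V/def2-TZVP is the value at M06-2X/def2-TZVP less 2.6 kcal/mol, with a margin of 0.8 kcal/mol, as far as that span reaches from the median; what the margin covers is the shift's spread among the counted steps, not the error of either level. On this step: -90.9 kcal/mol less 2.6 kcal/mol gives -93.5 kcal/mol; the value computed at ωB97M-V/def2-TZVP is -92.8 kcal/mol; the two values lie 0.7 kcal/mol apart, inside the margin.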